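Which groups sit on the reacting atoms of `N#CC[N:3]=[N+:5]=[N-:4].C/[CH:1]=[CH:7]\C#N>>C[C@@H:1]1[N:3](CC#N)[N:5]=[N:4][C@@H:7]1C#N`? On the left stand an organic azide and an alkene. The azide is a chain of three nitrogens, N3, N5 and N4, with N5 in the middle. N3 carries a cyanomethyl group, a methylene joined to a cyano group. N5 bears the formal plus charge, and N4, the terminal nitrogen, bears the formal minus charge and no substituent. In the alkene, C1 carries a methyl group and one hydrogen, C7 carries a cyano group and one hydrogen, and the methyl and cyano groups stand cis across the C1-C7 double bond.

Which atoms end up joined? In the product as drawn, C1 is bonded to N3 and C7 is bonded to N4. So the carbon with the methyl group meets the substituted nitrogen, and the carbon with the cyano group meets the terminal nitrogen. Two bonds form, N3-C1 and N4-C7.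

What becomes of the bonds already there? N3-N5 drops to a single bond, and C1-C7 drops to a single bond as well. N5-N4 stands as a double bond in both drawings. N3 now has three neighbours, C1, N5 and the methylene, and the formal charges are gone.

What does the product look like? It is a neutral five-membered ring of C1, N3, N5, N4 and C7, with the methyl group on C1, the cyanomethyl group on N3 and the cyano group on C7. Both cyano groups come through as drawn.

What shape does the path pass through? At the saddle point the reacting atoms form a ring of five atoms. N3-C1 and N4-C7 form in the same step.

How high is that saddle point?

Energies are electronic, at B3LYP-D3(BJ)/def2-SVP; the barrier is counted from the complex of the two partners; each number in a solvent rests on single points at the gas-phase geometries and is set against the gas phase; 0.5 kcal/mol or less counts as about the same. The calculation finds a barrier of 19.2 kcal/mol in the gas phase.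

For acetonitrile, the conductor-like model lowers the barrier by 1.0 kcal/mol; SMD lowers it by 1.5 kcal/mol.

For toluene, the conductor-like model lowers the barrier by 0.4 kcal/mol; SMD lowers it by 0.8 kcal/mol: the first counts as about the same as in the gas phase.

In the conductor-like model the barrier comes out 0.6 kcal/mol lower in acetonitrile than in toluene.

The charges are IAO charges. The labelled atoms are the three nitrogens N3, N5 and N4 of the azide chain and the two alkene carbons C1 and C7: N3-C1 and N4-C7 form, N3-N5 drops to a single bond, C1-C7 drops to a single bond, and N5-N4 is drawn double on both sides of the reaction. Signs aside, the labelled atoms bear 0.27 e less charge at the transition state than at the reactant end of the path. Of every 100 steps computed alike whose labelled atoms bear over 0.10 e less charge, signs aside, at the transition state, acetonitrile in the conductor-like model lowers the barrier in 31, leaves it about the same in 37 and raises it in 32: this step is one of the 31 with the lower barrier; in SMD acetonitrile lowers this step's barrier.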